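What bonds change in the step drawn next, and what barrier does the calculation give it? In `C[Si-:9](C)[S@H+:7]C1(c2ccccc2Cl)CC1>>C[SiH:9](C)[S:7]C1(c2ccccc2Cl)CC1`, Si9 bears two methyl groups and a formal negative charge, and its third bond runs to S7. S7 bears a formal positive charge, H7 and a carbon of the thiol part. That carbon is a member of a cyclopropane ring and also carries a benzene ring, whose chlorine stands on the ring atom next to the point of attachment. The step drawn here, read from left to right, is a shift of a hydrogen from sulfur to silicon in the Lewis adduct of a silylene with a single thiol molecule, the second half of the insertion into the S-H bond, computed in the gas phase. Three atoms react: Si9, S7 and H7. The S7-H7 bond breaks and the Si9-H7 bond forms, both at H7. In the product `C[SiH:9](C)[S:7]C1(c2ccccc2Cl)CC1`, the new Si9-H7 bond gives Si9 four bonds, S7 is left with two, and neither atom carries a formal charge. Geometries from B3LYP-D3(BJ)/def2-SVP; on them electronic energies in the gas phase, barriers from the reactant at its lowest located minimum. +1.1 kcal/mol: by so much this step's barrier moves from M06-2X/def2-TZVP, 14.6 kcal/mol, to ωB97M-V/def2-TZVP, 15.7 kcal/mol. In its class 141 steps are computed alike, median move +1.0 kcal/mol; the middle eight tenths reach from +0.7 kcal/mol to +1.3 kcal/mol: this step lies inside that span. The barrier at ωB97M-V/def2-TZVP of a next step computed alike is estimated by its barrier at M06-2X/def2-TZVP with the class's median added, give or take 0.3 kcal/mol: no fewer than eight of ten counted steps lay within the allowance. The bare distance between this step's two barriers is 1.1 kcal/mol; the median puts the sum at 15.6 kcal/mol, a distance of 0.1 kcal/mol: within the allowance. This step is itself among the 141 steps counted.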